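Two new bonds have to be made in `CC/[CH:8]=[N+:7](/C)[O-:9].FC(F)(F)C(F)(F)[CH:1]=[CH2:4]>>CC[C@H:8]1[N:7](C)[O:9][C@@H:1](C(F)(F)C(F)(F)F)[CH2:4]1`: C8-C4 forms between the nitrone carbon and the methylene end of the alkene, and O9-C1 forms between the nitrone oxygen and the alkene carbon that carries the pentafluoroethyl group. C8-N7 drops to a single bond, and C4-C1 drops to a single bond. As drawn, from left to right, this step is a 1,3-dipolar cycloaddition of a nitrone to an alkene. C8 carries the ethyl group, N7 carries the methyl group, and the atoms C8, N7, O9, C1 and C4 make up the five-membered ring of the product. The saddle point of this step is exo, and at it the reacting atoms form a ring of five atoms. That saddle point and the minima on both sides were optimised at B3LYP-D3(BJ)/def2-SVP in the gas phase; every other level named below is a single point on those structures. How high does the saddle point stand above the two separated molecules? And what does a change of level do to that number, with the structures held as they are? Unless the sentence names something else, read every energy as electronic energy at B3LYP-D3(BJ)/def2-SVP in the gas phase and every barrier as measured from the separated molecules.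

The shifts come first. One neighbouring level, B3LYP/def2-SVP, differs from the geometry's own by the dispersion term alone: at B3LYP-D3(BJ)/def2-SVP, in electronic energy, the D3(BJ) dispersion term lowers the barrier, counted from the separated molecules, by 8.5 kcal/mol. Then the basis set is exchanged and the dispersion term stays out: going from B3LYP-D3(BJ)/def2-SVP to B3LYP/6-31G(d)//B3LYP-D3(BJ)/def2-SVP, in electronic energy in the gas phase, raises the barrier, counted from the separated molecules, by 8.3 kcal/mol. Another functional comes next, on the basis set of the geometry: going from B3LYP-D3(BJ)/def2-SVP to ωB97X-D/def2-SVP//B3LYP-D3(BJ)/def2-SVP, in electronic energy in the gas phase, raises the barrier, counted from the separated molecules, by 2.4 kcal/mol. The same functional with another basis set closes the series: going from B3LYP-D3(BJ)/def2-SVP to ωB97X-D/6-311+G(d,p)//B3LYP-D3(BJ)/def2-SVP, in electronic energy in the gas phase, raises the barrier, counted from the separated molecules, by 6.8 kcal/mol.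

Now the barriers themselves, in the same order, beginning from the level of the geometry. The saddle point there carries a barrier of 5.2 kcal/mol in electronic energy above the separated molecules at B3LYP-D3(BJ)/def2-SVP in the gas phase. The first single point of the series yields a barrier of 13.7 kcal/mol in electronic energy above the separated molecules at B3LYP/def2-SVP//B3LYP-D3(BJ)/def2-SVP in the gas phase. The second comes out with a barrier of 13.5 kcal/mol in electronic energy above the separated molecules at B3LYP/6-31G(d)//B3LYP-D3(BJ)/def2-SVP in the gas phase. The third has a barrier of 7.6 kcal/mol in electronic energy above the separated molecules at ωB97X-D/def2-SVP//B3LYP-D3(BJ)/def2-SVP in the gas phase. The calculation closes the series with a barrier of 12.0 kcal/mol in electronic energy above the separated molecules at ωB97X-D/6-311+G(d,p)//B3LYP-D3(BJ)/def2-SVP in the gas phase.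

How far apart in energy do the two ends of the step lie? The product, with C8-C4 and O9-C1 in place, is now set beside the two starting molecules, level by level and in the same order. The geometry's own level assigns the step a reaction energy that comes to -31.6 kcal/mol in electronic energy between the separate, relaxed molecules of the two sides at B3LYP-D3(BJ)/def2-SVP in the gas phase. The first single point returns a reaction energy that comes to -24.2 kcal/mol in electronic energy between the separate, relaxed molecules of the two sides at B3LYP/def2-SVP//B3LYP-D3(BJ)/def2-SVP in the gas phase. The second returns a reaction energy that comes to -25.7 kcal/mol in electronic energy between the separate, relaxed molecules of the two sides at B3LYP/6-31G(d)//B3LYP-D3(BJ)/def2-SVP in the gas phase. The third assigns the step a reaction energy that comes to -38.3 kcal/mol in electronic energy between the separate, relaxed molecules of the two sides at ωB97X-D/def2-SVP//B3LYP-D3(BJ)/def2-SVP in the gas phase. The series ends with a reaction energy that comes to -31.7 kcal/mol in electronic energy between the separate, relaxed molecules of the two sides at ωB97X-D/6-311+G(d,p)//B3LYP-D3(BJ)/def2-SVP in the gas phase.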